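What sits on the atoms that react? The step as drawn is `C[C@@H:3]1[C:5](=O)[O:2][CH2:6][CH:1]=[C:7]1C(F)(F)F>>C/[CH:3]=[C:7](/C(F)(F)F)[CH:1]=[CH2:6].O=[C:5]=[O:2]`. The ring has six atoms: C3, C5, O2, C6, C1 and C7. C3 carries a methyl group and a hydrogen, and it is joined to the carbonyl carbon C5 and to C7. Next to it, C7 carries the trifluoromethyl group and is double-bonded to C1. C6 is a methylene end, joined to C1 and to the ring oxygen O2, and O2 in turn is joined to C5.

As drawn, from left to right, this step is a retro-hetero-Diels-Alder loss of carbon dioxide from a 3,6-dihydro-2-pyranone to a diene.

Which bonds does the drawing commit to? C3-C5 and C6-O2 must break. C3-C7 rises to a double bond, and so does C1-C6, while C7-C1 drops to a single bond. O2-C5 rises to a double bond as well. What leaves is C5 with its two oxygens, and what stays is the chain C3, C7, C1, C6 with its methyl and trifluoromethyl groups.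

What could one say from this alone? The forecaster reasoned that electrons would move around the ring in a cyclic array, so the path should run in one stage with no intermediate. The forecaster reasoned that the trifluoromethyl group on C7 would stabilise negative charge near C3 as C3-C5 stretched. It also thought that positive charge at C6 would be disfavoured if C6-O2 were to lead. The methyl group on C3 was thought to weaken C3-C5 compared with the primary carbon-oxygen bond at C6. From this the forecaster expected C3-C5 to lengthen ahead of C6-O2. The forecaster reasoned that forming carbon dioxide and a conjugated diene would pull the transition state toward the middle of the path. The forecaster judged that this ring would have no extra driving force for the loss of carbon dioxide, and it guessed a value for the barrier from that.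

Four things have to be settled by the calculation: the height of the barrier, its place on the path, the number of stages, and the sequence of the two breaking bonds. Two conventions come first. The level is B3LYP-D3(BJ)/def2-SVP in the gas phase and the energies are given in electronic energy, unless something else is named; a barrier is counted from the minimum at the reactant end of the path. By bond order is meant the Wiberg bond order in the IAO basis.

What has to be watched on the climb is the length and the bond order of the two breaking bonds. How do they stand on the way up? At 23% of the stretch of the path in which the bonds change the electronic energy at B3LYP-D3(BJ)/def2-SVP in the gas phase is 33.0 kcal/mol above the minimum at the reactant end of the path, with C3-C5 at 1.57 Å (bond order 0.88), C6-O2 at 1.87 Å (0.71).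

How high does the climb go? The calculation gives a barrier of 47.7 kcal/mol in electronic energy above the minimum at the reactant end of the path at B3LYP-D3(BJ)/def2-SVP in the gas phase. Beside it stands a barrier of 54.2 kcal/mol in electronic energy above the minimum at the reactant end of the path at ωB97M-V/def2-TZVP//B3LYP-D3(BJ)/def2-SVP in the gas phase. On the height of the climb, the blind forecast of 39.0 kcal/mol for the barrier in electronic energy above the minimum at the reactant end of the path at B3LYP-D3(BJ)/def2-SVP in the gas phase came out 8.7 kcal/mol too low.

Where along the path does this saddle point sit? The transition state comes at 53% of the stretch of the path in which the bonds change. The blind forecast that the transition state would be central holds: judged by how far the bond changes have come, the transition state is central.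

Is there an intermediate on the way, or a single climb? The forecast that the path would run in one stage holds: the path has a single stage.

That leaves the two breaking bonds themselves. What do they look like at the saddle point? At 53% of the stretch of the path in which the bonds change the electronic energy at B3LYP-D3(BJ)/def2-SVP in the gas phase is 47.7 kcal/mol above the minimum at the reactant end of the path, with C3-C5 at 1.82 Å (bond order 0.56), C6-O2 at 2.17 Å (0.29). At the transition state, C3-C5 is less advanced than C6-O2.

One structure at one point cannot give the whole sequence, so each bond has to be followed along the path. Do they break together, or one after the other? C6-O2 is half changed at 42% of the stretch of the path in which the bonds change. C3-C5 is half changed at 59% of that stretch. As for the sequence, the blind forecast that C3-C5 would change before C6-O2 along the path does not hold: along the path C3-C5 lags behind C6-O2.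

What remains of the two bonds at the last point worth checking? At 99% of the stretch of the path in which the bonds change the electronic energy at B3LYP-D3(BJ)/def2-SVP in the gas phase is 24.7 kcal/mol above the minimum at the reactant end of the path, with C3-C5 at 2.37 Å (bond order 0.08), C6-O2 at 2.45 Å (0.03). The point at 99% of that stretch is not the path's end: its energy stands 26.4 kcal/mol above the minimum at the product end of the path. The step has a -1.7 kcal/mol reaction energy in electronic energy between the minima at the two ends of the path at B3LYP-D3(BJ)/def2-SVP in the gas phase.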